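The forecaster's first thought on seeing the structures is that the six reacting atoms would close up into a cycle in the manner of an ene reaction. Let us put the two reactants on the board: `[O:9]=[CH2:1]` and `C[C:4](C[CH3:6])=[CH2:2]`, and beside them the one product, `C[C:4]1([CH2:2][CH2:1][OH:9])C[CH2:6]1`. Reading the drawings, three bonds form, C1-C2, C6-C4 and O9-H6, and C6-H6 breaks. In the product C4 and C6 sit in a three-membered ring, and O9 carries the former H6 as a hydroxyl group.

Now the reasoning toward the barrier. The forecaster reasoned that nothing in either reactant is activated, that the alkene carries only alkyl groups and that the carbonyl is the plainest possible. It reasoned that the hydrogen to be removed sits on an unactivated carbon whose bond to hydrogen should be strong. The forecaster thought that building a small ring in the same motion would add to the cost. It expected an awkward arrangement at C6, which would have to bond to C4 while releasing H6. From all this the forecaster expected a barrier above ordinary pericyclic values.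

On the geometry, the forecaster argued that the methyl group on C4 would stabilise partial positive character there as C2 bonds to the carbonyl carbon, so that C1-C2 should be the bond that has come furthest. The hydrogen handover was expected to be less complete, with O9-H6 stretched beyond a normal bond. As for the look of the saddle point, the forecaster judged that strong bonds would be partly broken and the new ring partly built while exothermic bond making remained, and it guessed a central transition state.

The RGD1 data set reports no path followed from this saddle point at a DFT level; it assigned the saddle point to this reaction with a trained classifier. The saddle point and the energies are the set's: electronic energies at B3LYP-D3/TZVP in the gas phase, each side as the set optimised it, each molecule on its own. Ours, at B3LYP-D3(BJ)/def2-SVP on the set's geometries, are the bond orders (Wiberg, IAO basis) and the IAO charges.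

We begin with the carbon-carbon bond between the two reactants. The optimised saddle point has a C1-C2 distance of 1.70 Å at the transition state, and the forecast of 2.05 Å for C1-C2 was 0.35 Å too long. Next we look at the hydrogen between its two partners. The geometry shows an O9-H6 distance of 1.35 Å, beside a C6-H6 distance of 1.27 Å. The forecast of 1.30 Å for O9-H6 was 0.05 Å too short, which counts as a hit. The ring-closing contact comes out as a C6-C4 distance of 2.09 Å.

The bond orders tell us how far each change has come. On the two carbon-carbon bonds: C1-C2 stands at 75% of its change in bond order, and C6-C4 stands at 33% of its change in bond order. For the hydrogen we find that O9-H6 stands at 38% of its change in bond order, while C6-H6 stands at 41% of its change in bond order. Averaging, the four forming and breaking bonds have made 47% of their change in bond order on average. On the place of the saddle point between the two sides: the blind forecast that the transition state would be central holds: the saddle point is central.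

That leaves the energies. The calculation gives a -5.6 kcal/mol reaction energy. For the way back we have a reverse barrier of 51.5 kcal/mol above the product. In the forward direction the climb is a 45.8 kcal/mol barrier above the separate reactants, and the blind forecast of 60.0 kcal/mol for the barrier was 14.2 kcal/mol too high.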